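Which bonds change in `O=C[C:5](/[CH:4]=[CH:2]\[CH:8]=[CH2:9])=[C:6]=[O:1]>>O=C[C:5]1=[CH:4][CH:2]=[CH:8][CH2:9][C:6]1=[O:1]`, and what margin does this step leave for a further step of its class?

As drawn, from left to right, this step is a six-electron ring closure of a dienylketene to a cyclohexa-2,4-dienone.

In the reactant `[CH2:9]=[CH:8]/[CH:2]=[CH:4]\[C:5](=[C:6]=[O:1])C=O`, the reacting carbon C6 is the central carbon of the ketene, doubly bonded to O1 and to C5. C5 carries a formyl group and the dienyl chain, which runs through C4, C2 and C8 to C9, a methylene end and the other reacting carbon. The chain has a double bond at C4-C2, with C5 and C8 drawn cis across it, and a second at C8-C9. The product `O=C[C:5]1=[CH:4][CH:2]=[CH:8][CH2:9][C:6]1=[O:1]` is a six-membered ring of C5, C4, C2, C8, C9 and C6, in which C6 is a ketone carbon bearing O1 and C9 is a ring methylene bonded to it. One new bond, C6-C9, closes the ring, and no drawn bond breaks. C5-C4 and C2-C8 each rise to a double bond; C6-C5, C4-C2 and C8-C9 each drop to a single bond.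

Each reaction energy is taken between the reactant and the product, each at its lowest located minimum; the energies are electronic, in the gas phase; both levels are run on one set of geometries, from B3LYP-D3(BJ)/def2-SVP. This step's reaction energy reads -22.5 kcal/mol at M06-2X/def2-TZVP and -24.8 kcal/mol at ωB97M-V/def2-TZVP; the shift is -2.3 kcal/mol. Within the class, over 127 counted steps, the shift has a median of -2.3 kcal/mol, eight of ten from -3.1 kcal/mol to -1.8 kcal/mol; this step, one of those counted, lies inside that span. For a further step in this class, its reaction energy at M06-2X/def2-TZVP less 2.3 kcal/mol stands for the one at ωB97M-V/def2-TZVP, allowing 0.8 kcal/mol, that span's farthest reach from its median; the margin is on the shift between the two levels alone, not on how accurate either level is. Worked on this step, -22.5 kcal/mol less 2.3 kcal/mol makes -24.8 kcal/mol: the value at ωB97M-V/def2-TZVP, to the tenth.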